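`COC(=O)c1ccc(S[C:6]([O:2][CH2:9][CH:1]=[CH2:8])=[S:4])cc1>>COC(=O)c1ccc(S[C:6](=[O:2])[S:4][CH2:8][CH:1]=[CH2:9])cc1`

`O=[N+]([O-])c1ccc(S[C:6]([O:2][CH2:9][CH:1]=[CH2:8])=[S:4])cc1>>O=[N+]([O-])c1ccc(S[C:6](=[O:2])[S:4][CH2:8][CH:1]=[CH2:9])cc1`

Taken from left to right as drawn, the one reaction is a [3,3] rearrangement of an O-allylic thiono compound to the S-allylic thiolo compound, drawn as one step and so is the other.

Same in both reactions: the six labelled atoms C6, O2, S4, C9, C1 and C8, with an aryl sulfur on C6 at both ends of the arrow. Note to self, the left-hand side first, and it reads alike for the 4-(methoxycarbonyl)phenyl member and the 4-nitrophenyl member: C6 holds S4 by a double bond and O2 by a single bond, and O2 carries an allyl chain through its methylene carbon C9, then C1, then the terminal carbon C8. The right-hand side is an isomer with the allyl chain on S4 and the roles of the chain's two ends swapped: C8 is now the methylene carbon and C9 the terminal one.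

The new bond on the right is S4-C8; O2-C9 is lost. C6-O2 rises to a double bond and S4-C6 drops to a single bond. C9-C1 rises to a double bond and C1-C8 drops to a single bond.

The one changed group is the substituent on the aryl ring: a methyl ester group in the 4-(methoxycarbonyl)phenyl member, a nitro group in the 4-nitrophenyl member. On each side it sits para to the ring carbon bearing the sulfur. It is on none of the atoms whose bonds change and next to none of them: the aryl ring and that sulfur stand between it and C6.

Two reaction energies within 1.0 kcal/mol of each other are too close to call; otherwise the more negative one is named as the lower; neither kind of energy has structures of its own: structures and harmonic frequencies are those of B3LYP-D3(BJ)/def2-SVP; only the kind of energy changes; level and medium stay B3LYP-D3(BJ)/def2-SVP and the gas phase; right-hand side less left-hand side, taken between the reactant and the product, each at its lowest located minimum: that is either member's reaction energy; in the free energies the temperature is 298.15 K and each molecule is an ideal gas at 1 atm.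

In electronic energy the reaction energy of the 4-(methoxycarbonyl)phenyl member is -12.4 kcal/mol and that of the 4-nitrophenyl member -14.0 kcal/mol: the 4-nitrophenyl member is lower in reaction energy by 1.6 kcal/mol.

In free energy the 4-(methoxycarbonyl)phenyl member shows a reaction energy of -13.4 kcal/mol, the 4-nitrophenyl member one of -14.3 kcal/mol; the two differ by 0.9 kcal/mol: too close to call.

On paper, the 4-nitrophenyl member's reaction forwards and the 4-(methoxycarbonyl)phenyl member's backwards add up to an exchange, whose energy is the 4-nitrophenyl member's reaction energy less the 4-(methoxycarbonyl)phenyl member's.

As the kind of energy changes, the 4-(methoxycarbonyl)phenyl member's reaction energy shifts by -1.0 kcal/mol, the 4-nitrophenyl member's by -0.3 kcal/mol: the difference goes from -1.6 kcal/mol to -0.9 kcal/mol, a change of 0.7 kcal/mol.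

The count for this class covers 143 pairs built from 121 reactions: the median shift of a reaction energy is 0.8 kcal/mol in size, the median change of a difference 0.5 kcal/mol; eight in ten differences change by 1.2 kcal/mol or less; 64 pairs can be ranked in electronic energy, and in free energy the ranking is unchanged in 47, reversed in 1 and lost, as too close, in 16; that count includes this pair.

For a pair of the class that was not counted, take the difference in free energy to be its value in electronic energy: within 1.2 kcal/mol of that value eight times out of ten; the lower member stays the lower in 47 of 64 pairs that can be ranked; single reaction energies are shifted more, but less than twice as much: 0.8 kcal/mol against 0.5 kcal/mol in the median; the 1.2 kcal/mol reflects how the differences scatter, not how accurate the harmonic treatment is.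

This pair's own difference changes by 0.7 kcal/mol between the two settings, within the rule's 1.2 kcal/mol; and a ranking is possible in electronic energy (the 4-nitrophenyl member lower) but not in free energy.

How often such an estimate holds was counted on some computed cases of the class; for further cases it may hold less often.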